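Fork notes, for later. One molecule is `[O-:5][N+:9]#[C:8]Br`: a bromine sits on C8, C8 is triple-bonded to N9, and N9 carries O5, drawn with a positive charge on N9 and a negative one on O5. The other is `CO[C:4]1=[CH:7]C(=O)CCC1`, a six-membered ring with C4-C7 as its one carbon-carbon double bond. C4 carries a methoxy group and has a ring methylene as its other neighbour. C7 carries one hydrogen and sits next to the ring carbonyl carbon. The rest of the ring is three methylene groups.

Each end of the double bond can take one end of the C8, N9, O5 unit, and the two ways of pairing them make the fork. Path 1 is `Br[C:8]#[N+:9][O-:5].CO[C:4]1=[CH:7]C(=O)CCC1>>CO[C@@:4]12CCCC(=O)[C@@H:7]1[O:5][N:9]=[C:8]2Br`: C8-C4 forms and O5-C7 forms. Path 2 is `Br[C:8]#[N+:9][O-:5].CO[C:4]1=[CH:7]C(=O)CCC1>>CO[C@@:4]12CCCC(=O)[C@@H:7]1[C:8](Br)=[N:9][O:5]2`: C8-C7 forms and O5-C4 forms. In both, C4-C7 drops to a single bond and a new five-membered ring appears, fused to the six-membered one, with the bromine still on C8. In both products C8-N9 is drawn as a double bond. The products differ at C4: on path 1 it is bonded to one oxygen and to C8, on path 2 to two oxygens, the methoxy oxygen and O5.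

The forecaster reasoned that the methoxy group would push electron density into the double bond. It reasoned that C7 should then have the largest coefficient in the occupied frontier orbital. The forecaster expected C8 to be the electrophilic end of the dipole and O5 the electron-rich end. It reasoned that the bromine would activate C8 further. In the forecaster's view the best electronic match would place C8 on C7 and O5 on C4. The forecaster argued that the small oxygen end should also be the one to meet C4. It thought that path 1 would combine a mismatch in polarization with a tighter approach at C4. It judged that these effects should reinforce each other. The forecaster expected that path 2 would have the lower barrier and that the gap would be clear rather than marginal.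

The level is ωB97M-V/def2-TZVP//B3LYP-D3(BJ)/def2-SVP in the gas phase and the energies are given in electronic energy, unless something else is named; a barrier is counted from the separated molecules. The blind forecast that path 2 would have the lower barrier holds: the barrier in electronic energy above the separated molecules at ωB97M-V/def2-TZVP//B3LYP-D3(BJ)/def2-SVP in the gas phase on path 2, 10.4 kcal/mol, is lower than that on path 1, 19.7 kcal/mol. On the size of the gap, the blind forecast of 4.0 kcal/mol for the gap by which path 2 would lie below the other, both barriers taken in electronic energy above the separated molecules at ωB97M-V/def2-TZVP//B3LYP-D3(BJ)/def2-SVP in the gas phase, came out 5.3 kcal/mol too small.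

Next, the saddle points themselves. At each one the reacting atoms C4, C7, C8, N9 and O5 form a ring of five atoms. Path 1 shows lengths of 2.16 Å for C8-C4 and 2.28 Å for O5-C7 at the transition state of path 1. To put a figure on how far these bonds have come: the bond orders are of Wiberg's kind, in the IAO basis, at B3LYP-D3(BJ)/def2-SVP. On that scale, the two forming bonds have made 31% of their change in bond order on average at the transition state of path 1.

Turning to path 2, the forming bonds are C8-C7 and O5-C4, with lengths of 2.24 Å for C8-C7 and 2.49 Å for O5-C4 at the transition state of path 2. For this saddle point, the two forming bonds have made 21% of their change in bond order on average.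

How evenly do the two new bonds share the work on each path? The synchronicity at the transition state of path 2, 0.76, is smaller than that at the transition state of path 1, 0.85. As for position along the path, the transition state is early in both paths.

Now the two barriers side by side: path 2 is favoured over path 1, of the paths computed. In numbers, the barrier in electronic energy above the separated molecules at ωB97M-V/def2-TZVP//B3LYP-D3(BJ)/def2-SVP in the gas phase of path 2 lies 9.3 kcal/mol below that of path 1.

The products still need a look. The reaction energy in electronic energy between the separate, relaxed molecules of the two sides at ωB97M-V/def2-TZVP//B3LYP-D3(BJ)/def2-SVP in the gas phase on path 2, -51.5 kcal/mol, is lower than that on path 1, -42.4 kcal/mol.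

Last comes a second pair of barriers, from the method used for the geometries: the barrier in electronic energy above the separated molecules at B3LYP-D3(BJ)/def2-SVP in the gas phase on path 2, 5.3 kcal/mol, is lower than that on path 1, 14.2 kcal/mol.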